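`COC(=O)c1ccc(-c2ccc[c:6]([N+:8]#[C-:3])c2)cc1`

Which bonds change in this step, and how far does its barrier depend on the way the energy is calculated?

Start with what sits at the reacting atoms: on the left, ring carbon C6 carries an isocyano group, and the whole step is drawn like this: `COC(=O)c1ccc(-c2ccc[c:6]([N+:8]#[C-:3])c2)cc1>>COC(=O)c1ccc(-c2ccc[c:6]([C:3]#[N:8])c2)cc1`. The step drawn here, read from left to right, is a rearrangement of an isocyanide to a nitrile.

The reactant is a methyl ester of a benzoic acid, and its ring carries a second benzene ring opposite the ester group. That second ring holds the isocyano group on C6, meta to the bond that joins the two rings. C6 bears no hydrogen, and each of its two neighbours in the ring is a carbon bearing one hydrogen. N8 is the atom bound to the ring. It has a formal positive charge and is joined by a triple bond to the terminal carbon C3, which has a formal negative charge and bears nothing else. The ester group sits on the other ring, and none of its atoms is among the labelled ones.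

Two bonds change. C6-N8 breaks, and C6-C3 forms. The two atoms of the group stay joined to each other by a triple bond on both sides of the arrow, and what differs is which of them touches the ring. What is new in the product is the carbon-carbon bond at C6: C3 now bears the ring, N8 is the terminal atom, and both formal charges are gone.

Counted from the reactant at its lowest located minimum: electronic energies, gas phase, geometries from B3LYP-D3(BJ)/def2-SVP throughout.

+0.2 kcal/mol: by so much this step's barrier moves from B3LYP/def2-SVP, 42.0 kcal/mol, to B3LYP-D3(BJ)/def2-SVP, 42.2 kcal/mol.

In its class, 192 steps computed alike, the same change comes to +0.2 kcal/mol in the median and to between -0.1 kcal/mol and +0.4 kcal/mol in eight of ten: this step lies inside that span.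

The class's median move, +0.2 kcal/mol, is small: what counts on a next step of this class computed alike is the allowance: the barrier at B3LYP/def2-SVP with the median added came within 0.3 kcal/mol of the barrier at B3LYP-D3(BJ)/def2-SVP in eight of ten or more of these steps.

For this step too the sum came within the allowance: 42.2 kcal/mol, 0.0 kcal/mol from its barrier at B3LYP-D3(BJ)/def2-SVP.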